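Take the drawing as it stands: `CCC[SiH2:9][CH2:4][C:2]#[N:7]>>CCC[SiH2:9][N:7]=[C:2]=[CH2:4]`. Si9 bears a propyl chain and two hydrogens. C4 is a methylene carbon between Si9 and the cyano group, whose carbon is C2 and whose nitrogen is N7. On the right, Si9 stands on N7, and C4, C2 and N7 form a cumulated chain. What must change? The Si9-N7 bond forms and the Si9-C4 bond breaks, while C4-C2 rises to a double bond and C2-N7 drops to a double bond.

The step drawn here, read from left to right, is a 1,3 shift of silicon from carbon to nitrogen in alpha-silyl nitriles.

How high should the climb be? The forecaster reasoned that a large, electropositive silicon could accept a fifth partner and bridge C4 and N7. It expected the cyano group to bend at a cost, and it expected C4 to go from tetrahedral to planar at a cost as well. The forecaster judged the barrier to lie below that of a comparable carbon-centred shift. And the far end of the path? The forecaster reasoned that the silicon-nitrogen bond should be stronger than the silicon-carbon bond it replaces. It expected the product to pay by trading the carbon-nitrogen triple bond for a double bond plus a cumulated carbon-carbon double bond. The forecaster concluded that these effects should roughly cancel, leaving the product above the reactant.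

What exactly is being counted? The answer has to be fixed before any energy: unless something else is named, an energy here is an electronic energy at ωB97M-V/def2-TZVP on geometries from B3LYP-D3(BJ)/def2-SVP in the gas phase and a barrier is counted from the reactant at its lowest located minimum. For this saddle point the calculation arrives at a barrier of 52.5 kcal/mol above the reactant at its lowest located minimum, in electronic energy at ωB97M-V/def2-TZVP//B3LYP-D3(BJ)/def2-SVP in the gas phase. The blind forecast of 33.0 kcal/mol for the barrier in electronic energy above the reactant at its lowest located minimum at ωB97M-V/def2-TZVP//B3LYP-D3(BJ)/def2-SVP in the gas phase turned out 19.5 kcal/mol too low.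

Does that figure stay put when the geometries are kept and the method is changed? On the geometries optimised at B3LYP-D3(BJ)/def2-SVP, the saddle point's and those of the minima on both sides, the barrier in electronic energy above the reactant at its lowest located minimum in the gas phase comes to 55.6 kcal/mol at B3LYP-D3(BJ)/def2-SVP, 53.0 kcal/mol at B3LYP-D3(BJ)/def2-TZVP, 57.7 kcal/mol at ωB97X-D/def2-SVP, 54.3 kcal/mol at ωB97X-D/def2-TZVP and 52.5 kcal/mol at ωB97M-V/def2-TZVP. How far does each step away from the geometry's own level go? From B3LYP-D3(BJ)/def2-SVP to B3LYP-D3(BJ)/def2-TZVP//B3LYP-D3(BJ)/def2-SVP the barrier, counted from the reactant at its lowest located minimum, falls by 2.6 kcal/mol; both barriers are in electronic energy in the gas phase. From B3LYP-D3(BJ)/def2-SVP to ωB97X-D/def2-SVP//B3LYP-D3(BJ)/def2-SVP the barrier, counted from the reactant at its lowest located minimum, rises by 2.1 kcal/mol; both barriers are in electronic energy in the gas phase. From B3LYP-D3(BJ)/def2-SVP to ωB97X-D/def2-TZVP//B3LYP-D3(BJ)/def2-SVP the barrier, counted from the reactant at its lowest located minimum, falls by 1.3 kcal/mol; both barriers are in electronic energy in the gas phase.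

And what of a surrounding continuum? Going from the gas phase to a conductor-like polarizable continuum model of acetonitrile at B3LYP-D3(BJ)/def2-SVP, in electronic energy, raises the barrier, counted from the reactant at its lowest located minimum, by 2.0 kcal/mol. Going from the gas phase to the SMD (solvation model based on density) continuum model of acetonitrile at B3LYP-D3(BJ)/def2-SVP, in electronic energy, raises the barrier, counted from the reactant at its lowest located minimum, by 2.1 kcal/mol. A second medium remains to be checked. Going from the gas phase to a conductor-like polarizable continuum model of toluene at B3LYP-D3(BJ)/def2-SVP, in electronic energy, raises the barrier, counted from the reactant at its lowest located minimum, by 1.1 kcal/mol. Going from the gas phase to the SMD (solvation model based on density) continuum model of toluene at B3LYP-D3(BJ)/def2-SVP, in electronic energy, raises the barrier, counted from the reactant at its lowest located minimum, by 1.1 kcal/mol.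

Where does the step lead? The step has a reaction energy that comes to 10.2 kcal/mol between the minima at the two ends of the path, in electronic energy at ωB97M-V/def2-TZVP//B3LYP-D3(BJ)/def2-SVP in the gas phase. The path shows a reaction energy that comes to 8.8 kcal/mol between the minima at the two ends of the path, in electronic energy at B3LYP-D3(BJ)/def2-SVP in the gas phase. The calculation adds a reaction energy that comes to 9.6 kcal/mol between the reactant and the product, each at its lowest located minimum, in electronic energy at ωB97M-V/def2-TZVP//B3LYP-D3(BJ)/def2-SVP in the gas phase. The blind forecast of 4.0 kcal/mol for the reaction energy in electronic energy between the reactant and the product, each at its lowest located minimum at ωB97M-V/def2-TZVP//B3LYP-D3(BJ)/def2-SVP in the gas phase turned out 5.6 kcal/mol too low.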